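Start with the groups on the reacting atoms, and read them off the reaction as drawn: `[H]/[N:5]=[C:3](\C)CC.N[CH:8]([OH:9])[CH3:7]>>N[CH:8]=[O:9].CC[C:3](C)([NH2:5])[CH3:7]`. A carbon-carbon bond forms, a hydrogen-nitrogen bond forms, a carbon-carbon bond breaks, a hydrogen-oxygen bond breaks, a carbon-oxygen single bond becomes a double bond and a carbon-nitrogen double bond becomes a single bond: this pattern the step shares with the other members of its class, steps that start from two molecules, all from a public data set, all recomputed at one level. Membership goes by the changing bonds and by which of them share an atom, not by what else the molecules bear; the largest member has 10 non-hydrogen atoms.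

What are the two molecules? On the left you have `[H]/[N:5]=[C:3](\C)CC`, an imine: C3 carries a methyl group and an ethyl group and is double-bonded to N5, and N5 carries one hydrogen. Beside it stands `N[CH:8]([OH:9])[CH3:7]`, whose C8 carries an amino group, a hydroxyl group made up of O9 and H9, one hydrogen and the methyl group with carbon C7. Which bonds change between these atoms? Take the methyl carbon C7: C8-C7 breaks and C7-C3 forms, and this methyl group leaves C8 for C3. And the hydroxyl hydrogen? O9-H9 breaks and H9-N5 forms, and H9 leaves oxygen for nitrogen. C8-O9 rises to a double bond, and C3-N5 drops to a single bond. At the saddle point you can trace the reacting atoms C3, N5, H9, O9, C8 and C7 as a ring of six atoms. What is new on the right? In `N[CH:8]=[O:9]`, formamide, C8 bears the amino group, one hydrogen and a double bond to O9. In `CC[C:3](C)([NH2:5])[CH3:7]`, C3 bears two methyl groups, the ethyl group and an amino group whose nitrogen N5 now holds the former H9.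

In this class two molecules meet at the saddle point; its barriers here are measured from the separated molecules, at B3LYP-D3(BJ)/def2-SVP, on that level's own geometries and harmonic frequencies, each gas ideal at 1 atm, 298.15 K. The Gibbs free energy of activation is the electronic barrier plus the changes in zero-point energy and thermal enthalpy, plus the entropy term, which is minus the temperature times the change in entropy. This step's barrier is 49.9 kcal/mol in electronic energy and 60.2 kcal/mol in free energy: a correction of +10.3 kcal/mol. Two molecules become one unit at the saddle point, so free motion turns into vibration: the entropy term alone comes to +12.7 kcal/mol. 129 steps counted for the class: a median correction of +11.1 kcal/mol, four in five between +9.9 kcal/mol and +12.4 kcal/mol; this step's correction lies inside that range. An estimate for a further step of the class: its electronic barrier and 11.1 kcal/mol on top, give or take 1.3 kcal/mol; at least four counted steps in five bear that out. Tried on this step: 49.9 kcal/mol and 11.1 kcal/mol add up to 61.0 kcal/mol; the calculation gives 60.2 kcal/mol: 0.8 kcal/mol off, inside the margin. This step's electronic barrier is better taken from ωB97M-V/def2-TZVP, which on the same geometries gives 61.5 kcal/mol.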